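`C[Si](C)(C)C[C@H:7]1[CH:1]=[CH:9][CH2:4][O:3][C:5]1=O`

C7 carries a trimethylsilylmethyl group and one hydrogen, and its two ring neighbours are the carbonyl carbon C5 and the alkene carbon C1. C5 holds the exocyclic oxygen and the ring oxygen O3. O3 is bonded to the methylene carbon C4, and C4 to C9, the other alkene carbon, which is bonded to C1. The ring has six atoms. The silicon is one carbon away from C7 and touches none of the bonds in play.

Here is the step as drawn, with labels on the reacting atoms: `C[Si](C)(C)C[C@H:7]1[CH:1]=[CH:9][CH2:4][O:3][C:5]1=O>>C[Si](C)(C)C/[CH:7]=[CH:1]/[CH:9]=[CH2:4].O=[C:5]=[O:3]`.

Going through the atoms: C7-C5 breaks. C4-O3 breaks. Those are the two bonds lost, and the ring goes with them. C7-C1 rises to a double bond, C9-C4 rises to a double bond, O3-C5 rises to a double bond, and C1-C9 drops to a single bond. C5 departs with both its oxygens, and the carbons C7, C1, C9 and C4 remain as one chain, with the silyl-bearing group still on C7. As drawn, from left to right, this step is a retro-hetero-Diels-Alder loss of carbon dioxide from a 3,6-dihydro-2-pyranone to a diene.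

Three things are open. How high is the saddle point between the two ends? From which starting point is that height counted, and what happens to it if the count begins elsewhere? What becomes of the number when other functionals are applied to the very same geometries?

What follows is electronic energy at ωB97M-V/def2-TZVP on geometries from B3LYP-D3(BJ)/def2-SVP in the gas phase wherever nothing else is named, with each barrier counted from the reactant at its lowest located minimum. For the loss of carbon dioxide, the calculation arrives at a barrier in electronic energy above the reactant at its lowest located minimum at ωB97M-V/def2-TZVP//B3LYP-D3(BJ)/def2-SVP in the gas phase that comes to 43.3 kcal/mol. The path itself has a minimum at its reactant end, a starting point of its own, and from there the computed value is a barrier in electronic energy above the minimum at the reactant end of the path at ωB97M-V/def2-TZVP//B3LYP-D3(BJ)/def2-SVP in the gas phase that comes to 42.4 kcal/mol. Both belong to one saddle point. Note to self: write the zero beside every barrier I quote.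

Now the level of theory, with the structures left alone. With the saddle point and the minima on both sides kept as optimised at B3LYP-D3(BJ)/def2-SVP, the barrier in electronic energy above the reactant at its lowest located minimum in the gas phase comes to 38.6 kcal/mol at B3LYP-D3(BJ)/def2-SVP, 37.7 kcal/mol at B3LYP-D3(BJ)/6-31G(d), 46.7 kcal/mol at M06-2X/6-31G(d), 42.2 kcal/mol at ωB97X-D/def2-TZVP and 43.3 kcal/mol at ωB97M-V/def2-TZVP. Next, each one against the level of the geometries, one at a time. For the first comparison, set against B3LYP-D3(BJ)/def2-SVP, B3LYP-D3(BJ)/6-31G(d)//B3LYP-D3(BJ)/def2-SVP moves the barrier, counted from the reactant at its lowest located minimum, by 0.9 kcal/mol, which counts as about the same, both in electronic energy in the gas phase. For the second, set against B3LYP-D3(BJ)/def2-SVP, M06-2X/6-31G(d)//B3LYP-D3(BJ)/def2-SVP raises the barrier, counted from the reactant at its lowest located minimum, by 8.1 kcal/mol, both in electronic energy in the gas phase. And for the third, set against B3LYP-D3(BJ)/def2-SVP, ωB97X-D/def2-TZVP//B3LYP-D3(BJ)/def2-SVP raises the barrier, counted from the reactant at its lowest located minimum, by 3.6 kcal/mol, both in electronic energy in the gas phase.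

Last question: where does the step lead? The products are the diene `C=C/C=C/C[Si](C)(C)C` and `O=C=O`. The step has a reaction energy of -3.1 kcal/mol in electronic energy between the minima at the two ends of the path at ωB97M-V/def2-TZVP//B3LYP-D3(BJ)/def2-SVP in the gas phase. It also shows a reaction energy of -4.2 kcal/mol in electronic energy between the minima at the two ends of the path at B3LYP-D3(BJ)/def2-SVP in the gas phase.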